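Student: How do I work out what it costs to shift an amino hydrogen onto a ring carbon in this triazine?

Tutor: Let us put it as a proper problem. The reaction is `[NH2:3][c:1]1[n:7][n:4][cH:10][n:5][cH:9]1>>[H]/[N:3]=[C:1]1/[N:7]=[N:4][CH2:10][N:5]=[CH:9]1`. What are the barrier and the reaction energy of this single step? The convention is this: unless something else is named, an energy here is an enthalpy at ωB97X-D3/def2-TZVP in the gas phase, and a barrier is counted from the reactant as the data set optimised it. The energies at ωB97X-D3/def2-TZVP are those of the data set of Grambow, Pattanaik and Green; the set checked that the motion of the imaginary mode fits the bonds that change and reports no path followed down from the saddle point; bond orders, charges and any energy named at B3LYP-D3(BJ)/def2-SVP are ours, on the data set's geometries.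

Begin with the drawn structures. In the reactant, the amino nitrogen N3 sits outside the ring on C1 and carries H3. In the product, the former H3 is bonded to C10, the ring carbon that stands between N4 and N5, and C10 now holds two hydrogens. So N3-H3 breaks and C10-H3 forms. The drawn bonds shift as well. N3-C1 rises to a double bond, and the product has an imine outside the ring. The alternating ring bonds of the reactant give way to localised double bonds at N4-N7 and C9-N5, with single bonds around C10.

What kind of transition state does that ask for? Count the atoms from H3 through N3, C1, N7 and N4 to C10: the reacting atoms form a ring of six.

How is H3 held between its two partners at the saddle point? The calculation gives C10-H3 at 1.59 Å and N3-H3 at 1.32 Å at the transition state. For comparison, it gives N3-H3 at 1.01 Å in the reactant as the data set optimised it, and C10-H3 at 1.10 Å in the product as the data set optimised it.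

How far have the two bonds to H3 changed? A word on the terms: charges are IAO charges and bond orders are Wiberg bond orders in the IAO basis, at B3LYP-D3(BJ)/def2-SVP on the data set's geometries. The calculation finds that N3-H3 stands at 45% of its change in bond order at the transition state, and that C10-H3 stands at 39% of its change in bond order. As to where the saddle point lies between the two sides, the saddle point is central.

Has the ring skeleton already reorganised? At the saddle point the calculation gives a bond order of 1.48 for N3-C1 at the transition state and a bond order of 1.73 for N4-N7. Around the carbon that receives H3 it gives a bond order of 1.21 for N5-C10 and a bond order of 1.13 for C10-N4.

Is the motion at the saddle point that of a hydrogen? The calculation gives a single imaginary frequency of 1691i cm-1.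

Now, how high is the climb? The calculation gives a barrier of 93.8 kcal/mol in enthalpy at ωB97X-D3/def2-TZVP in the gas phase (above the reactant as the data set optimised it). And where does the product stand? The calculation gives a reaction energy of 36.6 kcal/mol in enthalpy at ωB97X-D3/def2-TZVP in the gas phase (between the two sides as the data set optimised them). For the way back it gives a reverse barrier of 57.2 kcal/mol in enthalpy at ωB97X-D3/def2-TZVP in the gas phase (above the product as the data set optimised it).

The answer: a barrier of 93.8 kcal/mol in enthalpy at ωB97X-D3/def2-TZVP in the gas phase (above the reactant as the data set optimised it); a reaction energy of 36.6 kcal/mol in enthalpy at ωB97X-D3/def2-TZVP in the gas phase (between the two sides as the data set optimised them).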